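`CC(C)(C)/[CH:3]=[CH:9]/[CH2:6][N:2]=[N+:8]=[N-:1]>>CC(C)(C)[C@@H:3]([CH:9]=[CH2:6])[N:1]=[N+:8]=[N-:2]`

`COc1cccc(/[CH:3]=[CH:9]/[CH2:6][N:2]=[N+:8]=[N-:1])c1>>COc1cccc([C@H:3]([CH:9]=[CH2:6])[N:1]=[N+:8]=[N-:2])c1`

Taken from left to right as drawn, each of the two reactions is a [3,3]-sigmatropic shift of an allylic azide (Winstein rearrangement).

The single change between the two structures: C3 carries a tert-butyl group in the tert-butyl member and a 3-methoxyphenyl group in the 3-methoxyphenyl member. Left-hand side of each reaction: an open-chain allylic azide, with C3 and C9 joined by the double bond, C6 a methylene carbon between C9 and the azide, and the azide bound through N2, with N1 as its free end. Right-hand side of each: an isomer of the left-hand molecule, again an allylic azide, now bound through N1 to C3, with N2 as the free end, and with C9 and C6 making up a vinyl group. New on the right: N1-C3 forms, and C6-C9 rises to a double bond. Gone: N2-C6 breaks, and C9-C3 drops to a single bond. C3 on the right is a stereocentre, with hydrogen, the changed group, C9 and N1 around it. The changed group stands directly on C3 on both sides, and C3 is an atom whose bonds change. In the 3-methoxyphenyl member a ring carbon is the point of attachment, and the methoxy group stands meta to that carbon, off the atoms whose bonds change.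

One definition serves both members: right-hand side less left-hand side, taken between the reactant and the product, each at its lowest located minimum; lower means further towards the negative; at 1.0 kcal/mol or less apart, two reaction energies are too close to call; gas phase and electronic energy are common to the four reaction energies; the four numbers rest on the structures optimised at B3LYP-D3(BJ)/def2-SVP.

The reaction energies at B3LYP/def2-SVP are 1.8 kcal/mol (the tert-butyl member) and 5.6 kcal/mol (the 3-methoxyphenyl member): the tert-butyl member is lower in reaction energy by 3.8 kcal/mol.

At B3LYP-D3(BJ)/def2-SVP the tert-butyl member shows a reaction energy of 0.1 kcal/mol, the 3-methoxyphenyl member one of 3.5 kcal/mol; the tert-butyl member's reaction energy is the lower of the two, by 3.4 kcal/mol.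

Run the 3-methoxyphenyl member's reaction forwards and the tert-butyl member's backwards, on paper: the energy of that exchange is the 3-methoxyphenyl member's reaction energy less the tert-butyl member's.

The step from B3LYP/def2-SVP to B3LYP-D3(BJ)/def2-SVP changes the reaction energy of the tert-butyl member by -1.7 kcal/mol and that of the 3-methoxyphenyl member by -2.1 kcal/mol; with its sign, the difference is +3.8 kcal/mol before and +3.4 kcal/mol after the change, 0.4 kcal/mol apart.

In this class, where 107 pairs of 83 reactions are counted, the median shift of a reaction energy is 0.6 kcal/mol in size, the median change of a difference 0.4 kcal/mol; eight in ten differences change by 0.9 kcal/mol or less; of 82 pairs with a lower member at B3LYP/def2-SVP, that member is still the lower at B3LYP-D3(BJ)/def2-SVP in 78, the other one in 1, and the call is too close in 3; the pairs counted for the class include this pair.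

Given a further pair from this class, the difference at B3LYP-D3(BJ)/def2-SVP can be put equal to the one at B3LYP/def2-SVP, a rule that is off by 0.9 kcal/mol or less eight times out of ten; of the 82 ranked pairs the ranking survives in 78; one reaction energy alone shifts by 0.6 kcal/mol in the median, more than the 0.4 kcal/mol of a difference but short of double; agreement between the two settings is counted; the accuracy of either level is a separate matter.

For this pair the rule is off by 0.4 kcal/mol, a miss within the 0.9 kcal/mol that covers eight pairs in ten; at B3LYP/def2-SVP as at B3LYP-D3(BJ)/def2-SVP, the lower reaction energy belongs to the tert-butyl member.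

How often such an estimate holds was counted on some computed cases of the class; for further cases it may hold less often.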